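What happens to the atoms when `[O-]/[S+]=C/C1CCC1` meets `FC(F)(F)C#CC(F)(F)F`?

Start with the groups on the reacting atoms in `C1CC(/[CH:4]=[S+:5]/[O-:6])C1.FC(F)(F)[C:8]#[C:3]C(F)(F)F>>FC(F)(F)[C:8]1=[C:3](C(F)(F)F)[O:6][S:5][C@@H:4]1C1CCC1`. As drawn, from left to right, this step is a 1,3-dipolar cycloaddition of a sulfine (a thiocarbonyl oxide) to an alkyne.

In the sulfine the reacting chain runs C4, S5, O6. C4 carries one hydrogen and a cyclobutyl group, a saturated ring of four carbons attached directly to C4. A double bond joins C4 to S5. S5 bears a formal positive charge, and O6, the terminal atom of the chain, bears a formal negative charge. Neither S5 nor O6 carries a further substituent.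

In the alkyne a triple bond joins C8 and C3, and each of these carbons carries one trifluoromethyl group. The alkyne is symmetric as drawn. The labels pair C8 with C4 and C3 with O6.

Now the changes. Two bonds form. C4-C8 forms between the carbon end of the sulfine and one alkyne carbon, and O6-C3 forms between the oxygen end and the other alkyne carbon. At the saddle point the reacting atoms form a ring of five atoms. C4-S5 drops to a single bond, and C8-C3 drops to a double bond.

The product holds a new five-membered ring with its oxygen and sulfur side by side, and it carries no formal charges. C4 is now a stereocentre bearing its hydrogen, the cyclobutyl group, S5 and C8, while C3 bears O6 beside its trifluoromethyl group.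

Geometries from B3LYP-D3(BJ)/def2-SVP; on them electronic energies in the gas phase, barriers from the separated molecules. 13.5 kcal/mol at M06-2X/def2-TZVP, 13.0 kcal/mol at ωB97M-V/def2-TZVP: this step's barrier moves by -0.5 kcal/mol between the two. The 511 steps of its class computed alike show -0.5 kcal/mol in the median for that change, eight of ten between -1.1 kcal/mol and +0.2 kcal/mol: this step lies inside that span. A small median move, -0.5 kcal/mol: on a next step of this class computed alike allow for 0.7 kcal/mol around the barrier at M06-2X/def2-TZVP with the median added: so near the sum came to the barrier at ωB97M-V/def2-TZVP in eight of ten or more of these steps. For this step too the sum came within the allowance: 13.0 kcal/mol, 0.0 kcal/mol from its barrier at ωB97M-V/def2-TZVP.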